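`Clc1cccc([C@H:3]2[CH2:9][C@H:4]3[CH:11]=[CH:5][C@@H:2]2[CH:7]=[CH:1]3)c1`

C4-C9 and C2-C3 are the bonds to watch in the labelled reaction `Clc1cccc([C@H:3]2[CH2:9][C@H:4]3[CH:11]=[CH:5][C@@H:2]2[CH:7]=[CH:1]3)c1>>Clc1cccc([CH:3]=[CH2:9])c1.[cH:4]1[cH:11][cH:5][cH:2][cH:7][cH:1]1`. The step drawn here, read from left to right, is a retro-Diels-Alder loss of an alkene from a bicyclooctadiene to an arene. C4-C9 breaks, C2-C3 breaks, and no bond has to be made between atoms that are unbonded in the reactant. The reactant, `Clc1cccc([C@H:3]2[CH2:9][C@H:4]3[CH:11]=[CH:5][C@@H:2]2[CH:7]=[CH:1]3)c1`, has two bridgehead carbons, C2 and C4, joined by three bridges of two carbons each. One bridge is the saturated pair C3 and C9; the other two are the doubly bonded pairs C11 and C5, and C7 and C1. Any two of the bridges make a six-membered ring with the bridgeheads. C3 carries one hydrogen and a meta-chlorophenyl ring, C9 is a methylene carbon with two hydrogens, and C2 and C4 carry one hydrogen each. C3-C9 rises to a double bond, and this gives meta-chlorostyrene, `Clc1cccc([CH:3]=[CH2:9])c1`, with the aryl ring on C3 and C9 as the methylene end. The six carbons C4, C11, C5, C2, C7 and C1 make up benzene, `[cH:4]1[cH:11][cH:5][cH:2][cH:7][cH:1]1`. C4-C11, C4-C1, C5-C2 and C2-C7 are drawn single in the reactant and gain double-bond character. C11-C5 and C7-C1 are drawn double in the reactant and stand as ring bonds of the arene in the product. Barriers are heights above the reactant at its lowest located minimum; the barriers told here are electronic energies, all at B3LYP-D3(BJ)/def2-SVP; the geometries are those optimised in the gas phase, and a solvent model enters by single-point energies on them. This step's barrier stands at 23.6 kcal/mol in the gas phase and at 23.2 kcal/mol in a conductor-like polarizable continuum model of toluene, a shift of -0.4 kcal/mol with the change of medium. With 158 steps of this class counted, the shift of the barrier has -0.4 kcal/mol as its median and -0.6 kcal/mol to -0.1 kcal/mol as the span of eight in ten; this step belongs to those counted and lies within that span. Turning to a further step of this class, the barrier in the conductor-like model of toluene is estimated as the one in the gas phase less 0.4 kcal/mol, plus or minus 0.3 kcal/mol (so far does the span reach from its median); the margin is on the shift alone, not on how true the continuum model is; at 0.3 kcal/mol the margin is over half of the median's 0.4 kcal/mol: the rule says which way the barrier shifts rather than how far. For the step at hand, 23.6 kcal/mol less 0.4 kcal/mol gives 23.2 kcal/mol, the very value computed in the conductor-like model of toluene, to the tenth; had nothing been taken off, 0.4 kcal/mol would lie between the two. With the geometries unchanged, a better level, ωB97M-V/def2-TZVP, gives this step a gas-phase barrier of 31.8 kcal/mol.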